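A forecaster working blind on this step could see the structures and the bonds that change, along with the level, the medium and what was asked. It could see no energy, no length, no charge and no other number of the calculation. The step as drawn is `CC(=O)/[CH:2]=[N+:8](/C)[CH2-:6].C[C:9](C=O)=[CH2:3]>>CC(=O)[C@@H:2]1[N:8](C)[CH2:6][CH2:3][C@:9]1(C)C=O`. As drawn, from left to right, this step is a 1,3-dipolar cycloaddition of an azomethine ylide to an alkene. Partner A is `[CH2-:6]/[N+:8](C)=[CH:2]\C(C)=O`, which bears C2, C6 and N8, and partner B is `[CH2:3]=[C:9](C)C=O`, which bears C3 and C9.

The structures can be read directly. In partner A, N8 carries a methyl group and a formal positive charge, and the drawing gives it a double bond to C2. C2 also bears the acetyl group, while C6 is a bare methylene end with a formal negative charge. In partner B, a double bond joins C9 and C3. C9 also bears a methyl group and the formyl group, and C3 is the terminal methylene. C2-C9 and C6-C3 form, and C9-C3 and C2-N8 each drop to a single bond. The product holds a five-membered ring with one nitrogen.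

The forecaster pictured partner A as a nucleophile meeting an electron-poor alkene in partner B. It reasoned that C6 should carry the largest share of the negative charge kept out of the acetyl group. It also reasoned that C3 should be the open electrophilic end of partner B. The forecaster expected C6-C3 to be the shorter new bond at the saddle point for those reasons. The forecaster expected C2-C9 to stay clearly longer, since that bond would join two substituted carbons with weaker charge complementarity and would make C9 a quaternary centre. The forecaster reasoned that partner A should be a reactive dipole and that partner B should be a good match for it. It thought the acetyl group would make partner A somewhat less reactive, and it thought the quaternary centre would add a bit to the cost. The forecaster judged that these effects would settle the height of the barrier above the complex of the two partners. The forecaster concluded that the bonds would still be long and the dipole little deformed at the saddle point, so that the transition state would lie early on the path.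

What follows is free energy (low modes after Grimme, 1 M) at ωB97M-V/def2-TZVP on geometries from B3LYP-D3(BJ)/def2-SVP in the gas phase, with each barrier counted from the complex of the two partners, wherever nothing else is named. The transition state computed for this step is the exo one. Level after level on the same structures (the saddle point and the minima on both sides, from B3LYP-D3(BJ)/def2-SVP), the barrier in free energy (low modes after Grimme, 1 M) above the complex of the two partners in the gas phase reads 7.2 kcal/mol at B3LYP-D3(BJ)/def2-SVP, 9.0 kcal/mol at B3LYP/6-31G(d), 9.1 kcal/mol at B3LYP-D3(BJ)/def2-TZVP, 11.4 kcal/mol at ωB97X-D/def2-TZVP and 11.1 kcal/mol at ωB97M-V/def2-TZVP. The blind forecast of 11.0 kcal/mol for the barrier in free energy (low modes after Grimme, 1 M) above the complex of the two partners at ωB97M-V/def2-TZVP//B3LYP-D3(BJ)/def2-SVP in the gas phase proved 0.1 kcal/mol too low, which counts as a hit. The step as a whole carries a -34.3 kcal/mol reaction energy at ωB97M-V/def2-TZVP//B3LYP-D3(BJ)/def2-SVP in the gas phase, in free energy (low modes after Grimme, 1 M), between the minima at the two ends of the path. Turning to the frontier orbitals, the gap from the HOMO of partner B to the LUMO of partner A at B3LYP-D3(BJ)/def2-SVP, 5.9 eV, is larger than the gap from the HOMO of partner A to the LUMO of partner B at B3LYP-D3(BJ)/def2-SVP, 3.4 eV.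

The distances at the saddle point come next. The optimised structure has C6-C3 at 2.18 Å at the transition state. The forecast of 2.20 Å for C6-C3 proved 0.02 Å too long, which counts as a hit. The other new bond stands with C2-C9 at 2.75 Å. The forecast of 2.55 Å for C2-C9 proved 0.20 Å too short. The path ends with C6-C3 at 1.54 Å at the product end of the path and C2-C9 at 1.61 Å.

Bond orders are Wiberg bond orders in the IAO basis and charges are IAO charges, at B3LYP-D3(BJ)/def2-SVP. Between the partners, partner A has given up 0.16 e of charge at the transition state, and partner B has taken up 0.16 e of charge at the transition state. The saddle point carries a bond order of 0.39 for C6-C3 at the transition state and a bond order of 0.14 for C2-C9. In the framework of the partners the calculation finds a bond order of 1.49 for C9-C3 and a bond order of 1.32 for C6-N8.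

What remains is how far the bonds have come. C6-C3 stands at 37% of its change in bond order, and C2-C9 stands at 14% of its change in bond order. C6-C3 is further along than C2-C9 at the transition state. The two forming bonds have made 25% of their change in bond order on average at the transition state. The path has a single stage. The blind forecast that the transition state would be early holds: this is an early transition state.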